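What does it take for the two molecules on the left of `C1CC1[N+:5](=[CH2:9])[O-:4].CC(=O)OC[C:3]#[C:2]C>>CC(=O)OC[C:3]1=[C:2](C)[O:4][N:5](C2CC2)[CH2:9]1` to become a single ring, and how high is the climb?

Let us go slowly and begin with the groups as drawn. Partner A is `[CH2:9]=[N+:5]([O-:4])C1CC1`, which bears O4, N5 and C9, and partner B is `C[C:2]#[C:3]COC(C)=O`, which bears C2 and C3. In partner A, N5 carries the cyclopropyl ring and a double bond to C9, which is a bare methylene end. O4 sits on the same nitrogen and bears the formal negative charge, while N5 bears the formal positive one. In partner B, a triple bond joins C2 and C3. C2 carries a methyl group, and C3 carries a methylene group that links it to the ester group through oxygen.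

As drawn, from left to right, this step is a 1,3-dipolar cycloaddition of a nitrone to an alkyne.

Two bonds form, C9-C3 and O4-C2, and the product is drawn with a five-membered ring. C9-N5 drops to a single bond, and the triple bond C3-C2 is drawn as a double bond in the product.

Before any calculation, what could one say from these drawings? The forecaster reasoned that the linear carbons of the alkyne must bend toward the ring. It reasoned that the alkyne carries only alkyl substituents and that the ester group would pull only weakly from one carbon away. The forecaster expected the barrier to sit on the high side for these reasons. The forecaster reasoned that the filled orbital of the nitrone would act on the empty orbital of the alkyne. It mistakenly placed the larger lobe of that filled orbital on C9, though in a nitrone that lobe lies on the oxygen, and so argued that C9-C3 would run ahead of O4-C2. The forecaster expected O4-C2 to be the longer contact at the transition state.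

Now let us look at the saddle point itself. The optimised structure has C9-C3 at 2.12 Å and O4-C2 at 2.18 Å at the transition state. The forecast of 2.20 Å for C9-C3 is 0.08 Å longer than the calculated value and counts as a hit. On the carbon-oxygen contact, the forecast of 2.35 Å for O4-C2 is 0.17 Å longer than the calculated value.

To follow the bonds we need a measure, and by bond order is meant the Wiberg bond order in the IAO basis, by charge the IAO charge, at B3LYP-D3(BJ)/def2-SVP. How far has each forming bond come? The bond order of C9-C3 at the transition state, 0.38, is larger than that of O4-C2, 0.29. In terms of progress, C9-C3 stands at 38% of its change in bond order at the transition state, and O4-C2 stands at 27% of its change in bond order. On the sequence of the two bonds, the blind forecast that C9-C3 would be further along than O4-C2 at the transition state has the numbers leaning in its favour: they put C9-C3 ahead, though not by enough on every measure for a firm call. The bonds already present in the partners stand at a C9-N5 bond order of 1.38 at the transition state, a C3-C2 bond order of 2.40 and an N5-O4 bond order of 1.22. The two forming bonds have made 33% of their change in bond order on average, and the saddle point is early. The path runs in one stage.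

Only now do we come to the height of the climb. Unless something else is named, barriers are counted from the separated molecules and given in free energy (harmonic, 1 M), in the gas phase, at ωB97M-V/def2-TZVP//B3LYP-D3(BJ)/def2-SVP. For this step the calculation arrives at a barrier of 25.4 kcal/mol in free energy (harmonic, 1 M) above the separated molecules at ωB97M-V/def2-TZVP//B3LYP-D3(BJ)/def2-SVP in the gas phase. The blind forecast of 27.0 kcal/mol for the barrier in free energy (harmonic, 1 M) above the separated molecules at ωB97M-V/def2-TZVP//B3LYP-D3(BJ)/def2-SVP in the gas phase lies 1.6 kcal/mol over the calculated value and counts as a hit.

What does it cost, in electronic energy, to bend each partner into its shape at the saddle point? The electronic distortion energy of partner A at B3LYP-D3(BJ)/def2-SVP in the gas phase, 13.1 kcal/mol, and that of partner B, 13.3 kcal/mol, are about the same. The 13.1 kcal/mol of electronic energy to distort partner A, the 13.3 kcal/mol of electronic energy to distort partner B and the electronic interaction energy of -19.8 kcal/mol between them add up to the barrier of 6.6 kcal/mol in electronic energy above the separated molecules at B3LYP-D3(BJ)/def2-SVP in the gas phase.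

Where does the step end? Once the ring is closed, the calculation arrives at a reaction energy that comes to -38.9 kcal/mol in free energy (harmonic, 1 M) between the separate, relaxed molecules of the two sides at ωB97M-V/def2-TZVP//B3LYP-D3(BJ)/def2-SVP in the gas phase.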